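Which groups sit on or next to the reacting atoms? The step as drawn is `C/[N:7]=[C:2](CC#N)/[CH:3]=[CH:5]\[O:4][SiH:9](C)C>>C[N:7](/[C:2](CC#N)=[CH:3]\[CH:5]=[O:4])[SiH:9](C)C`.

The step drawn here, read from left to right, is a 1,5-shift of a silyl group from oxygen to nitrogen.

How is the reactant built? It is an open chain in which N7, C2, C3, C5 and O4 stand in a row, with Si9 bonded to O4 at one end. N7 carries a methyl group and is double-bonded to C2. C2 carries a cyanomethyl group, a methylene joined to a cyano group, and is single-bonded to C3. C3 and C5 each carry one hydrogen and are joined by a double bond. C5 is single-bonded to O4. Si9 carries one hydrogen and two methyl groups, and O4 is its fourth neighbour.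

What changes at silicon? The new bond N7-Si9 forms, and O4-Si9 breaks. The hydrogen and the two methyl groups on Si9 stay where they are drawn, so the whole dimethylsilyl group changes its partner from oxygen to nitrogen.

What changes along the chain between N7 and O4? All four of its bonds change their order, and none of them breaks. N7-C2 drops to a single bond. C2-C3 rises to a double bond. C3-C5 drops to a single bond. C5-O4 rises to a double bond.

What is new in the product? N7 now bears three single bonds, to its methyl group, to the dimethylsilyl group and to C2. C5 and O4 now form an aldehyde group, and the chain ends there.

Which parts lie outside the change? The cyanomethyl group on C2 and the methyl group on N7 are drawn alike on both sides. Reactant and product are isomers, and neither carries a formal charge.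

B3LYP-D3(BJ)/def2-SVP for energies, geometries and harmonic frequencies alike, an ideal gas at 298.15 K and 1 atm; in this class one molecule passes through the saddle point, and barriers count from the reactant at its lowest located minimum. The Gibbs free energy of activation is the electronic barrier plus the changes in zero-point energy and thermal enthalpy, plus the entropy term, which is minus the temperature times the change in entropy. The barrier goes from 5.9 kcal/mol in electronic energy to 8.7 kcal/mol in free energy: by +2.8 kcal/mol. By itself the entropy term is +3.0 kcal/mol: on one molecule's way to the saddle point, translation and nearly all rotation stay as they were. 46 reactions of the class are counted: their median correction is +2.3 kcal/mol, and four of five run from +1.7 kcal/mol to +3.6 kcal/mol; here it lies inside that range. Among these reactions a correction of +2.3 kcal/mol brought the electronic barrier to the one in free energy, within a margin of 1.3 kcal/mol, in at least four cases in five. Here: 8.2 kcal/mol by the sum, 8.7 kcal/mol by the calculation: 0.5 kcal/mol apart, inside the margin.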